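Student: In `COC(=O)[c:6]1c(=O)o[cH:7][cH:1][cH:3]1.COC(=O)[CH:9]=[CH2:4]>>COC(=O)[C@:6]12C(=O)O[C@H:7]([CH:1]=[CH:3]1)[CH2:4][C@@H:9]2C(=O)OC`, how far along its path does the saddle point lie, and where does that stand among steps of the same class?

Tutor: Start with the bonds that have to be made: C6-C9 forms and C7-C4 forms, and no bond is drawn as breaking. Now look at the two molecules. `COC(=O)c1cccoc1=O` is the pyrone, a ring of six atoms with a lactone built into it, and `C=CC(=O)OC` is the alkene, methyl acrylate. As drawn, from left to right, this step is a Diels-Alder reaction of a 2-pyrone with an alkene.

Let us walk round the pyrone. C6 carries a methyl ester group, and its ring neighbours are the lactone carbonyl carbon on one side and C3 on the other. From C3 the ring runs on through C1 to C7, and each of these three carbons bears one hydrogen. C7 is bonded to the ring oxygen, and that oxygen closes the ring back to the lactone carbonyl carbon. So the two reacting ends of the pyrone, C6 and C7, each stand next to one part of the lactone.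

On the alkene, C9 carries a methyl ester group and one hydrogen, while C4 is a methylene end with two hydrogens and no group. The new bonds therefore join the two ester-bearing carbons, C6 and C9, and join the methylene end C4 to C7, the carbon beside the ring oxygen.

Write the pyrone with alternating bonds and you can follow the rest of the drawing. C6-C3 drops to a single bond, C1-C7 drops to a single bond, C3-C1 rises to a double bond, and C9-C4 drops to a single bond.

The product is `COC(=O)[C@H:9]1[CH2:4][C@H:7]2[CH:1]=[CH:3][C@:6]1(C(=O)OC)C(=O)O2`, a bicyclic lactone. C6 is now bonded to four carbons: the ester carbon, the lactone carbonyl carbon, C3 and C9. C7 is bonded to the ring oxygen, C1, C4 and one hydrogen. C6 and C7 are linked through C3 and C1, through C9 and C4, and through the lactone carbonyl carbon and the ring oxygen. The methyl ester groups stay on C6 and C9.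

Counted from the complex of the two partners, the energies are electronic, at B3LYP-D3(BJ)/def2-SVP in the gas phase; how far a bond has come is measured by the share made of its change in Wiberg bond order from end to end of the path. The step has a barrier of 19.1 kcal/mol and a reaction energy of -15.3 kcal/mol. At the saddle point C6-C9 measures 2.42 Å (bond order 0.27) and C7-C4 measures 2.00 Å (bond order 0.49). There the two forming bonds have come 39% of their way on the mean; in its class, 181 steps computed alike, the median is 40% and eight of ten lie between 37% and 43%: this step lies inside that span. Up to a reaction energy of -14.4 kcal/mol, their median, these steps make up the more downhill half, with saddle points at a median of 40%; the other half at 41%: within a point of each other: in this class the two halves do not part; this step is of the more downhill half. Beside two other classes computed alike, from the most downhill on, each with its median reaction energy and the median of how far the bonds have come at its saddle points: a retro-Diels-Alder loss of dinitrogen from the bicyclic adduct of an azine and an alkene, 376 steps: -35.3 kcal/mol, 39%; this step's class, 181 steps: -14.4 kcal/mol, 40%; a [2,3] rearrangement of an allyl sulfinate to an allyl sulfone, 38 steps: +3.2 kcal/mol, 46%. On a next step of this step's class allow for 3 points to either side of the class's median: eight of ten or more of its steps lie within that. For steps of this kind the more reliable ωB97M-V/def2-TZVP puts the reaction energy about 7 kcal/mol lower than B3LYP-D3(BJ)/def2-SVP does, which would make it about -22 kcal/mol for this step. At ωB97M-V/def2-TZVP the median reaction energy for this step's class would be about -21 kcal/mol in place of -14.4 kcal/mol. At ωB97M-V/def2-TZVP the median reaction energy for the [2,3] rearrangement of an allyl sulfinate to an allyl sulfone would be about -11 kcal/mol in place of +3.2 kcal/mol, so over half of the steps counted for it are downhill, not uphill.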